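What is on the drawings, before any energy? The methyl member is `C[C:1]([CH:6]=[CH2:4])=[CH2:7].N#C[C:2]#[CH:3]>>C[C:1]1=[CH:6][CH2:4][CH:3]=[C:2](C#N)[CH2:7]1`. The phenyl member is `c1ccc([C:1]([CH:6]=[CH2:4])=[CH2:7])cc1.N#C[C:2]#[CH:3]>>N#C[C:2]1=[CH:3][CH2:4][CH:6]=[C:1](c2ccccc2)[CH2:7]1`. Both meet the same molecule, `[CH:3]#[C:2]C#N`, with its cyano group on C2 and a hydrogen on C3. Both form the same two bonds, C4-C3 and C7-C2, and a six-membered ring closes. The one change is the group on C1. Does that group stand on an atom that takes a new bond? It does not: C1 is in neither new bond, yet C1 is joined directly to C7, one end of C7-C2, and to C6. Within the diene, C1-C7 drops to a single bond and C6-C1 rises to a double bond.

What should this group do to the barrier? The forecaster reasoned that the diene donates electron density into the triple bond of the cyano compound. It reasoned that a phenyl group should be the stronger donor by conjugation, and that a methyl group should be the weaker one. It expected C4-C3 to form first, with positive character shared over C6, C1 and C7. It mistakenly expected a phenyl group on C1 to delocalize that character better than a methyl group: C1 is the middle carbon of the allyl unit, and the charge cannot spread by conjugation into a group there. It expected a small cost too, from conjugation lost by the phenyl diene on the way to the reactive geometry. The forecaster judged that the activation should outweigh that cost, and it concluded that the phenyl member would have the lower barrier. It expected the position of the group on the central carbon of the developing allylic system to limit the gap.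

Unless something else is named, an energy here is an electronic energy at ωB97M-V/def2-TZVP on geometries from B3LYP-D3(BJ)/def2-SVP in the gas phase and a barrier is counted from the separated molecules. On the direction of the change, the blind forecast that the phenyl member would have the lower barrier holds: the barrier in electronic energy above the separated molecules at ωB97M-V/def2-TZVP//B3LYP-D3(BJ)/def2-SVP in the gas phase for the methyl member, 20.0 kcal/mol, is higher than that for the phenyl member, 18.3 kcal/mol. The size is a separate matter: the blind forecast of 1.5 kcal/mol for the gap by which the phenyl member would lie below the other, both barriers taken in electronic energy above the separated molecules at ωB97M-V/def2-TZVP//B3LYP-D3(BJ)/def2-SVP in the gas phase, came out 0.2 kcal/mol too small, which counts as a hit. Stated from one member to the other, the barrier in electronic energy above the separated molecules at ωB97M-V/def2-TZVP//B3LYP-D3(BJ)/def2-SVP in the gas phase of the phenyl member lies 1.7 kcal/mol below that of the methyl member.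

What, then, do the two transition states look like? A sceptic asks about C7-C2 beside the changed group, and then about C4-C3. By bond order is meant the Wiberg bond order in the IAO basis, at B3LYP-D3(BJ)/def2-SVP. The two members are about the same in the mean share of their change in bond order that the two forming bonds have made, the share of its change in bond order that C4-C3 has made, the share of its change in bond order that C7-C2 has made and the synchronicity, all at the transition state. Which of the two bonds is further along in the methyl member? At the transition state of the methyl member, C7-C2 is less advanced than C4-C3. Where on the path do the two saddle points stand? The transition state is early in both members. And where does the step end? The reaction energy in electronic energy between the separate, relaxed molecules of the two sides at ωB97M-V/def2-TZVP//B3LYP-D3(BJ)/def2-SVP in the gas phase for the methyl member, -69.0 kcal/mol, and that for the phenyl member, -69.3 kcal/mol, are about the same. One check remains, the level that supplied the geometries: the barrier in electronic energy above the separated molecules at B3LYP-D3(BJ)/def2-SVP in the gas phase for the phenyl member, 12.2 kcal/mol, is lower than that for the methyl member, 13.8 kcal/mol.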